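As drawn in `C[c:5]1[cH:9][cH:7]c(=O)o[cH:8]1.c1coc([C:1]#[CH:6])n1>>C[C:5]1=[CH:9][C@H:7]2C(=O)O[C@@H:8]1[CH:6]=[C:1]2c1ncco1`, the pyrone carbon C7 stands next to the ring carbonyl carbon, the pyrone carbon C8 stands next to the ring oxygen, and the alkyne carbon C1 carries an oxazole ring. The step drawn here, read from left to right, is a Diels-Alder reaction of a 2-pyrone with an alkyne. The pyrone is a six-membered ring of five carbons and one oxygen, in which the carbonyl carbon and that oxygen are neighbours. A methyl group stands on C5, which lies between C9 and C8, while C7, C8 and C9 each bear one hydrogen. The alkyne has its triple bond between C1 and C6, and C6 bears one hydrogen. The oxazole ring is attached through its carbon between the ring oxygen and the ring nitrogen. The product side holds one bicyclic molecule. C7-C1 forms, and C8-C6 forms. Between the atoms of the two reactants, no connection is lost outright; what is gone are multiple bonds. Written with localised double bonds, the pyrone has them at C7-C9 and C5-C8. C7-C9 drops to a single bond, C5-C8 drops to a single bond, and C9-C5 rises to a double bond. C1-C6 drops to a double bond. In the product, C7 and C8 are bridgeheads linked by three bridges of two atoms each. One bridge is C9 and C5 with the methyl group, one is C1 and C6 with the oxazole ring, and one is the carbonyl carbon and the ring oxygen. The geometries come from B3LYP-D3(BJ)/def2-SVP and stay the same at both levels; a reaction energy is the difference between the separate, relaxed molecules of the two sides; the energies are electronic, in the gas phase. For this step the calculation gives a reaction energy of -42.0 kcal/mol at M06-2X/def2-TZVP and of -46.6 kcal/mol at ωB97M-V/def2-TZVP; the shift is -4.6 kcal/mol. For this class (389 counted steps), the shift has a median of -4.9 kcal/mol, eight of ten from -5.9 kcal/mol to -4.3 kcal/mol; this step is among those counted and lies inside that span. As to a further step of the class, its reaction energy at M06-2X/def2-TZVP less 4.9 kcal/mol stands for the one at ωB97M-V/def2-TZVP, with a margin of 1.0 kcal/mol, as far as that span reaches from the median; what the margin covers is the shift's spread among the counted steps, not the error of either level. Applied to this step, the rule turns -42.0 kcal/mol into -46.9 kcal/mol (less 4.9 kcal/mol); the calculation at ωB97M-V/def2-TZVP has -46.6 kcal/mol; the difference, 0.3 kcal/mol, is inside the margin.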